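The forecaster could see the two structures and the bonds that change, and it could see nothing of the calculation: no energy, no length, no bond order. The reaction as drawn is `CC(C)(C)[CH:7]=[C:1]=O.CC(C)=[C:5]=[O:4]>>CC(C)=[C:5]1[C@@H:7](C(C)(C)C)[C:1](=O)[O:4]1`. The step drawn here, read from left to right, is a [2+2] cycloaddition of two ketenes to a 4-alkylidene beta-lactone (the diketene type). Partner A is `CC(C)(C)[CH:7]=[C:1]=O`, which bears C1 and C7, and partner B is `CC(C)=[C:5]=[O:4]`, which bears O4 and C5.

In partner A, C7 carries the tert-butyl group and one hydrogen, and C1 is the central carbon of the ketene. In partner B, C5 is the central carbon, joined to O4 on one side and to the carbon with the two methyl groups on the other. C7-C5 and C1-O4 are the new bonds. C7-C1 drops to a single bond and C5-O4 drops to a single bond. The product holds a four-membered ring, and outside that ring stand a carbonyl oxygen, the tert-butyl group and an isopropylidene group.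

From these structures one would expect the two new bonds to be made very unevenly. The forecaster reasoned that the central carbon of a ketene would be a strong electrophile and that its terminal carbon and its oxygen would be the nucleophilic ends. It expected C7 to attack C5, and it expected that contact to lead. The contact from O4 onto C1 should close later and should still be long at the saddle point. The forecaster reasoned that the tert-butyl group and the methyl groups of partner B would meet at the leading contact, and it thought this would raise the barrier somewhat above that of unsubstituted ketenes. The forecaster thought that donation from those methyl groups would partly make up for this. The forecaster concluded with one figure for the barrier and one length for each contact, the contact from O4 being much the longer. One bond should be well along at the saddle point and the other should have barely begun, so the forecaster judged the transition state central in overall progress.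

Now to the calculation and the path itself. Along the path the bonds change in one stage, and the saddle point has a single imaginary frequency of 465i cm-1.

Next, the height of that saddle point. For all that follows, energies are given in electronic energy at ωB97M-V/def2-TZVP//B3LYP-D3(BJ)/def2-SVP in the gas phase, unless something else is named, and a barrier is counted from the separated molecules. What does it cost to bend each molecule into its shape at the saddle point, and what comes back from the contact between them? The 14.4 kcal/mol of electronic energy to distort partner A, the 19.1 kcal/mol of electronic energy to distort partner B and the electronic interaction energy of -11.4 kcal/mol between them add up to the barrier of 22.1 kcal/mol in electronic energy above the separated molecules at B3LYP-D3(BJ)/def2-SVP in the gas phase. The electronic distortion energy of partner B at B3LYP-D3(BJ)/def2-SVP in the gas phase, 19.1 kcal/mol, is larger than that of partner A, 14.4 kcal/mol.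

Does a surrounding solvent change this height? Going from the gas phase to the SMD (solvation model based on density) continuum model of toluene at B3LYP-D3(BJ)/def2-SVP, in electronic energy, moves the barrier, counted from the separated molecules, by 0.4 kcal/mol, which counts as about the same. Going from the gas phase to the SMD (solvation model based on density) continuum model of acetonitrile at B3LYP-D3(BJ)/def2-SVP, in electronic energy, moves the barrier, counted from the separated molecules, by 0.6 kcal/mol, which counts as about the same.

Next is the choice of method. The barrier in electronic energy above the separated molecules in the gas phase, always with the saddle point and the minima on both sides as optimised at B3LYP-D3(BJ)/def2-SVP, comes to 22.1 kcal/mol at B3LYP-D3(BJ)/def2-SVP, 19.7 kcal/mol at B3LYP-D3(BJ)/6-31G(d), 25.5 kcal/mol at ωB97X-D/6-311+G(d,p), 24.3 kcal/mol at ωB97X-D/def2-SVP and 24.0 kcal/mol at ωB97M-V/def2-TZVP. The blind forecast of 24.0 kcal/mol for the barrier in electronic energy above the separated molecules at ωB97M-V/def2-TZVP//B3LYP-D3(BJ)/def2-SVP in the gas phase was exactly right, which counts as a hit.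

For the whole step, the calculation has a reaction energy in electronic energy between the separate, relaxed molecules of the two sides at ωB97M-V/def2-TZVP//B3LYP-D3(BJ)/def2-SVP in the gas phase that comes to -35.2 kcal/mol.

Back to the geometry, where the product gives the yardstick for the new ring, with C7-C5 measuring 1.52 Å at the product end of the path and C1-O4 measuring 1.38 Å. The saddle point has C7-C5 measuring 2.04 Å at the transition state. The forecast of 2.05 Å for C7-C5 was 0.01 Å too long, which counts as a hit. The optimised structure has C1-O4 measuring 2.05 Å. The forecast of 2.45 Å for C1-O4 was 0.40 Å too long.

The remaining numbers describe the electrons, and bond orders are Wiberg bond orders in the IAO basis and charges are IAO charges, at B3LYP-D3(BJ)/def2-SVP. The two new bonds show a bond order of 0.42 for C7-C5 at the transition state and a bond order of 0.24 for C1-O4. The other two bonds show a bond order of 1.33 for C7-C1 and a bond order of 1.49 for C5-O4. Between the two molecules, partner A has given up 0.24 e of charge at the transition state, and partner B has taken up 0.24 e of charge at the transition state. In the motion across the saddle point, C7-C5 makes up 52% of the stretching of the two forming bonds in the imaginary mode, and C1-O4 makes up 48% of the stretching of the two forming bonds in the imaginary mode.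

Counted over the whole step, C7-C5 has made 43% of its change in bond order at the transition state, and C1-O4 has made 24% of its change in bond order. On average the two forming bonds stand at 33% of their change in bond order. The blind forecast that the transition state would be central does not hold: the saddle point is early.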